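Notes to self on this one step, read from the drawing. Start at the reactant end of the path, with the structures as they stand: `CC[C:6]#[N+:4][CH2-:7].COC(=O)C[C:9]#[CH:1]>>CC[C:6]1=[N:4][CH2:7][CH:1]=[C:9]1CC(=O)OC`.

Left side first, `[CH2-:7][N+:4]#[C:6]CC`. C6 carries the ethyl group and a triple bond to N4. N4 bears the formal plus charge and is joined to C7. C7 is a methylene end with the formal minus charge. So the reacting part runs C6, N4, C7, with a carbon at each end. Then `[CH:1]#[C:9]CC(=O)OC`, which has a triple bond between C9 and C1. C1 is the terminal carbon and carries one hydrogen. C9 carries a methylene that links it to the methyl ester group.

Now the right of the arrow, `CC[C:6]1=[N:4][CH2:7][CH:1]=[C:9]1CC(=O)OC`. It holds a five-membered ring made of one nitrogen and four carbons. Two bonds form: C6-C9 and C7-C1. Each joins an end of one molecule to an end of the other. C9-C1 drops to a double bond. Both formal charges are gone from the drawing, and N4 now has a double bond to C6 and a single bond to C7. The ethyl group stays on C6 and the ester side chain stays on C9.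

The step drawn here, read from left to right, is a 1,3-dipolar cycloaddition of a nitrile ylide to an alkyne. The path has a single stage.

Conventions for these notes: unless the sentence names something else, read every energy as electronic energy at B3LYP-D3(BJ)/def2-SVP in the gas phase and every barrier as measured from the complex of the two partners. Likewise, by bond order is meant the Wiberg bond order in the IAO basis, by charge the IAO charge.

Now along the path. The atoms to watch are C6 with C9 and C7 with C1, the pairs that end up bonded. Once 24% of the stretch of the path in which the bonds change lies behind, the electronic energy at B3LYP-D3(BJ)/def2-SVP in the gas phase has come to 11.6 kcal/mol above the complex of the two partners; C6-C9 measures 2.53 Å (bond order 0.17), C7-C1 measures 2.49 Å (0.19).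

Where does the transition state lie on that stretch? 28% of the stretch of the path in which the bonds change lies before the transition state.

How far have the two forming bonds come at the transition state? At the transition state the two forming bonds stand, on average, at 20% of their change in bond order; under 40% counts as early and over 60% as late, so it is early; the per cent of the stretch measures something else, the place on the way.

How high does the transition state stand? The calculation gives a barrier of 11.7 kcal/mol at B3LYP-D3(BJ)/def2-SVP in the gas phase, in electronic energy, above the complex of the two partners. Beside it stands a barrier of 11.8 kcal/mol at ωB97M-V/def2-TZVP//B3LYP-D3(BJ)/def2-SVP in the gas phase, in electronic energy, above the complex of the two partners.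

Next stop on the path, same atoms: C6 and C9, then C7 and C1. Once 74% of the stretch of the path in which the bonds change lies behind, the electronic energy at B3LYP-D3(BJ)/def2-SVP in the gas phase has come to 33.2 kcal/mol below the complex of the two partners; C6-C9 measures 2.01 Å (bond order 0.76), C7-C1 measures 1.75 Å (0.89).

The path goes on beyond the point at 74% of that stretch: the energy there is still 53.5 kcal/mol above the minimum at the product end of the path. Over the whole step, the path has a reaction energy of -86.7 kcal/mol at B3LYP-D3(BJ)/def2-SVP in the gas phase, in electronic energy, between the minima at the two ends of the path.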